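The forecaster thought at once of whether the two ends of one long chain could reach each other. The step as drawn is `CO/[CH:2]=[C:3](F)/[CH:1]=[CH:11]\[CH:7]=[CH:8]/[CH3:5]>>CO[CH2:2]/[C:3](F)=[CH:1]\[CH:11]=[CH:7]/[CH:8]=[CH2:5]`.

The step drawn here, read from left to right, is a [1,7]-sigmatropic hydrogen shift.

What do the structures say must change? On the left, H5 sits on the methyl carbon C5, at one end of the chain. At the other end stands C2, which carries the methoxy group and is doubly bonded to C3, and C3 carries the fluorine. On the right, the former H5 sits on C2 and C5 has become a methylene end. So H5-C5 breaks and H5-C2 forms. C3-C2, C11-C1 and C8-C7 each drop to a single bond, while C1-C3, C7-C11 and C5-C8 each rise to a double bond. The fluorine stays on C3 and the methoxy group stays on C2.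

How would the step look, judged from the structures alone? The forecaster pictured the triene curling into a helix so that its ends meet from opposite faces. It reasoned that the cis internal double bonds would already bring those ends within reach. The forecaster judged the two sides to be close in energy, with a conjugated triene on each. That near symmetry should leave H5 shared between C2 and C5, so the forecaster expected a central transition state. The bond to C5 was expected to be a little shorter than the bond to the methoxy-bearing C2. It reasoned that the long chain would let the hydrogen cross with ease. It expected a further cost for freezing the helical conformer, and that cost should add to the barrier.

Where does the hydrogen stand at the saddle point? Two lengths settle this, one on each side of the moving atom. The calculation locates a transition state with a single imaginary frequency of 1452i cm-1. The bond that must break begins with H5-C5 at 1.11 Å at the reactant end of the path. At the saddle point the optimised structure has H5-C5 at 1.40 Å at the transition state; the forecast of 1.38 Å for H5-C5 came out 0.02 Å too short, which counts as a hit. The finished bond on the other side has H5-C2 at 1.11 Å at the product end of the path. At the saddle point this pair of atoms stands with H5-C2 at 1.37 Å at the transition state; the forecast of 1.48 Å for H5-C2 came out 0.11 Å too long. H5-C2 at the transition state, 1.37 Å, and H5-C5, 1.40 Å, are about the same.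

How far has each of these two bonds come? By bond order is meant the Wiberg bond order in the IAO basis, by charge the IAO charge. The two bonds to the hydrogen show H5-C2 with a bond order of 0.46 at the transition state and H5-C5 with a bond order of 0.44. H5-C2 stands at 51% of its change in bond order, and H5-C5 stands at 54% of its change in bond order. On average the two forming and breaking bonds stand at 52% of their change in bond order, with a synchronicity of 0.97 at the transition state. The blind forecast that the transition state would be central holds: this is a central transition state. At the transition state, H5-C5 and H5-C2 are about equally far along. Of the stretching of the two forming and breaking bonds in the imaginary mode, H5-C5 makes up 51%.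

What happens meanwhile along the carbon chain? On the bonds that end up double, the saddle point shows C5-C8 with a bond order of 1.39 at the transition state, C7-C11 with a bond order of 1.44 and C1-C3 with a bond order of 1.44. On those that end up single, it shows C8-C7 with a bond order of 1.42, C11-C1 with a bond order of 1.39 and C3-C2 with a bond order of 1.24. Along the path the bonds change in one stage.

What does the travelling hydrogen carry? The calculation assigns 0.13 e on H5 at the reactant end of the path, and then 0.14 e on H5 at the transition state. The carbon it leaves has -0.39 e on C5 at the reactant end of the path, and then -0.34 e on C5 at the transition state.

The last question is the height of the climb over the whole step. What follows is free energy (harmonic, 1 M) at B3LYP-D3(BJ)/def2-SVP in the gas phase wherever nothing else is named, with each barrier counted from the reactant at its lowest located minimum. Other functionals on the same geometries offer a barrier of 23.1 kcal/mol in free energy (harmonic, 1 M) above the reactant at its lowest located minimum at PBE0-D3(BJ)/def2-SVP//B3LYP-D3(BJ)/def2-SVP in the gas phase. Next comes a barrier of 25.8 kcal/mol in free energy (harmonic, 1 M) above the reactant at its lowest located minimum at ωB97X-D/def2-SVP//B3LYP-D3(BJ)/def2-SVP in the gas phase. A third value is a barrier of 28.5 kcal/mol in free energy (harmonic, 1 M) above the reactant at its lowest located minimum at B3LYP/6-31G(d)//B3LYP-D3(BJ)/def2-SVP in the gas phase. Continuum media enter as well. Going from the gas phase to the SMD (solvation model based on density) continuum model of toluene at B3LYP-D3(BJ)/def2-SVP, in electronic energy, moves the barrier, counted from the reactant at its lowest located minimum, by 0.1 kcal/mol, which counts as about the same. Going from the gas phase to the SMD (solvation model based on density) continuum model of acetonitrile at B3LYP-D3(BJ)/def2-SVP, in electronic energy, moves the barrier, counted from the reactant at its lowest located minimum, by 0.4 kcal/mol, which counts as about the same. For the step itself the calculation arrives at a barrier of 24.8 kcal/mol in free energy (harmonic, 1 M) above the reactant at its lowest located minimum at B3LYP-D3(BJ)/def2-SVP in the gas phase; the blind forecast of 23.0 kcal/mol for the barrier in free energy (harmonic, 1 M) above the reactant at its lowest located minimum at B3LYP-D3(BJ)/def2-SVP in the gas phase came out 1.8 kcal/mol too low, which counts as a hit.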